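In `C[C:6]#[N+:9][C-:7](Oc1ccccc1)[CH:3]=[CH2:2]>>C[C:6]1=[N:9][C:7](Oc2ccccc2)=[CH:3][CH2:2]1`, the groups at the reacting atoms can be read off the drawing. C7 carries a phenoxy group, joined through its oxygen, and has C3 as its carbon neighbour; C7 also bears the formal negative charge. N9, bonded to C7, bears the formal positive charge and has no substituent beyond its two carbon neighbours. C6, on the other side of N9, carries a methyl group and is tied to N9 by a triple bond as drawn. C3 holds one hydrogen, and C2, the methylene end of the vinyl group, holds two; the carbon-carbon double bond of that group lies between these two atoms. Of the four carbons among the reacting atoms, C7 and C6 carry the substituents, while C3 and C2 carry hydrogen alone. As drawn, from left to right, this step is a 1,5-electrocyclisation of a C-vinyl nitrile ylide.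

Read along the reactant from the carbon with the methyl group, the reacting atoms run C6, N9, C7, C3, C2, an open chain with C6 and C2 as its two ends. One new bond, C6-C2, forms between these ends and closes the chain. C3-C2 drops to a single bond. C7-C3 rises to a double bond. The carbon-nitrogen triple bond of the reactant appears in the product as a carbon-nitrogen double bond, and both formal charges are gone. No atom of the chain loses a neighbour, and no hydrogen moves. The product is a neutral five-membered ring with one nitrogen atom in it, and it carries a methyl group and a phenoxy group. In that ring, C7 keeps its phenoxy group and has N9 and C3 as neighbours. C6 keeps its methyl group and has N9 and C2 as neighbours. C2 remains a methylene, now bonded to C3 and C6, and C3 keeps its one hydrogen. No bond of the phenyl ring changes between the two structures.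

At B3LYP-D3(BJ)/def2-SVP in the gas phase: electronic energies, counted from the minimum at the reactant end of the path; a bond's progress is the share made of its change in Wiberg bond order between the path's two ends. 10.2 kcal/mol up to the saddle point, -45.2 kcal/mol from end to end of the path. The saddle point in numbers: C6-C2 2.48 Å (bond order 0.31). There the forming bond has come 24% of its way; in its class, 66 steps computed alike, the median is 25% and eight of ten lie between 24% and 25%: this step lies at the lower edge of that span, within a point of its end. Halved at the median of their reaction energies, -42.9 kcal/mol, these steps show a median of 24% at the saddle points of the more downhill half and of 25% in the other half: within a point of each other: in this class the two halves do not part; this step is of the more downhill half. Three classes, computed alike and ordered by their median reaction energies, each with that median and, behind it, the median of how far the bonds have come at its saddle points: this step's class, 66 steps: -42.9 kcal/mol, 25%; a hetero-Diels-Alder reaction of a heterodiene with an alkene, 153 steps: -28.7 kcal/mol, 36%; a loss of dihydrogen from a five-membered ring (a 1,4-elimination across the ring), 160 steps: +9.0 kcal/mol, 46%. In this step's class the bonds have come within one point of the class's median in eight of ten or more of the steps: so much to allow for on a next step of the class. On the same geometries the more reliable ωB97M-V/def2-TZVP gives this step a reaction energy of -53.6 kcal/mol. At ωB97M-V/def2-TZVP the median reaction energy for this step's class would be about -51 kcal/mol in place of -42.9 kcal/mol.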